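In `C/[N+:3]([O-:6])=[CH:7]/C1CC1.COC[C:9]#[CH:5]>>COC[C:9]1=[CH:5][O:6][N:3](C)[C@@H:7]1C1CC1`, the carbon C7 of the nitrone carries a hydrogen and a cyclopropyl group. Its neighbour N3 bears a methyl group and the formally negative oxygen O6, and N3 holds the formal positive charge. On the alkyne, the terminal carbon C5 carries a hydrogen and the internal carbon C9 carries a methoxymethyl group.

Which bonds have to change?

As drawn, from left to right, this step is a 1,3-dipolar cycloaddition of a nitrone to an alkyne.

The bonds C7-C9 and O6-C5 form, and they close a ring of five atoms: C7, N3, O6, C5 and C9. C7-N3 drops to a single bond. The triple bond C9-C5 ends as the double bond of the ring.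

What might the structures alone suggest about the cost of this step? The forecaster judged the alkyne to be unconjugated and only weakly activated. It reasoned that neither the methyl group nor the cyclopropyl group would polarize the dipole strongly. It expected a barrier typical of an unactivated and slightly mismatched pairing of nitrone and alkyne.

And what might the step release? The forecaster reasoned that trading the triple bond and the pi system of the dipole for two sigma bonds and a ring double bond would release a great deal of energy. It expected a strongly negative reaction energy and thought that the missing thermal corrections would exaggerate it.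

How high is the climb? Unless something else is named, an energy here is an electronic energy at ωB97M-V/def2-TZVP on geometries from B3LYP-D3(BJ)/def2-SVP in the gas phase and a barrier is counted from the separated molecules. The calculation arrives at a barrier of 13.0 kcal/mol at ωB97M-V/def2-TZVP//B3LYP-D3(BJ)/def2-SVP in the gas phase, in electronic energy, above the separated molecules. The blind forecast of 17.0 kcal/mol for the barrier in electronic energy above the separated molecules at ωB97M-V/def2-TZVP//B3LYP-D3(BJ)/def2-SVP in the gas phase was 4.0 kcal/mol too high.

Does that figure depend on the method applied to the structures? Level after level on the same structures (the saddle point and the minima on both sides, from B3LYP-D3(BJ)/def2-SVP), the barrier in electronic energy above the separated molecules in the gas phase reads 8.3 kcal/mol at B3LYP-D3(BJ)/def2-SVP, 9.6 kcal/mol at M06-2X/6-31G(d), 14.7 kcal/mol at M06-2X/def2-TZVP, 11.4 kcal/mol at PBE0-D3(BJ)/def2-TZVP and 13.0 kcal/mol at ωB97M-V/def2-TZVP.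

Now take the level that supplied the geometries as the reference. From B3LYP-D3(BJ)/def2-SVP to M06-2X/6-31G(d)//B3LYP-D3(BJ)/def2-SVP the barrier, counted from the separated molecules, rises by 1.3 kcal/mol; both barriers are in electronic energy in the gas phase. Next, from B3LYP-D3(BJ)/def2-SVP to PBE0-D3(BJ)/def2-TZVP//B3LYP-D3(BJ)/def2-SVP the barrier, counted from the separated molecules, rises by 3.1 kcal/mol; both barriers are in electronic energy in the gas phase. Finally, from B3LYP-D3(BJ)/def2-SVP to M06-2X/def2-TZVP//B3LYP-D3(BJ)/def2-SVP the barrier, counted from the separated molecules, rises by 6.4 kcal/mol; both barriers are in electronic energy in the gas phase.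

Where does the step lead? The path shows a -42.1 kcal/mol reaction energy at ωB97M-V/def2-TZVP//B3LYP-D3(BJ)/def2-SVP in the gas phase, in electronic energy, between the minima at the two ends of the path. The step also has a -40.0 kcal/mol reaction energy at B3LYP-D3(BJ)/def2-SVP in the gas phase, in electronic energy, between the minima at the two ends of the path. The two sides show a -49.1 kcal/mol reaction energy at ωB97M-V/def2-TZVP//B3LYP-D3(BJ)/def2-SVP in the gas phase, in electronic energy, between the separate, relaxed molecules of the two sides. The blind forecast of -48.0 kcal/mol for the reaction energy in electronic energy between the separate, relaxed molecules of the two sides at ωB97M-V/def2-TZVP//B3LYP-D3(BJ)/def2-SVP in the gas phase was 1.1 kcal/mol too high, which counts as a hit.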